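What the forecaster could see was the pair of drawn structures, the list of bonds that change, and the level and medium of the calculation; what it could not see was any number. The reactant `[H]/N=[C:4](/C)[N:2]1[C:8](=O)[C:3]1(C)C` holds a three-membered ring of N2, C8 and C3. C8 bears the carbonyl oxygen, C3 bears two methyl groups, and N2 carries C4, the carbon of an imine unit with a methyl group of its own. In the product `[H]/N=[C:4](/C)[C:3](C)(C)[N:2]=[C:8]=O` the ring is gone. C3-C8 breaks, C4-N2 breaks, and C3-C4 forms as a new bond, so C4 stands on carbon where it stood on nitrogen, and N2 and C8 belong to an isocyanate group. The four reacting atoms form a ring of four at the transition state.

The forecaster reasoned that opening the small ring and making the isocyanate group would drive the step. It expected C3, with its two methyl groups, to take on cationic character as the ring bond stretched, and it thought that this should ease both the cleavage and the acceptance of the migrating carbon. The forecaster judged that the imine nitrogen would support positive character on C4 while that carbon bridged its two neighbours. Against this, the forecaster argued that conjugation should strengthen the bond from C4 to the ring nitrogen, and that giving it up would cost energy. From that balance it guessed its barrier. For the geometry, the forecaster pictured C4 between its two partners and somewhat closer to N2, because it thought the bond to nitrogen to be the stronger one. With the ring bond expected to be well stretched and the shift only partly made, the forecaster concluded that the transition state would be central.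

At the saddle point the calculation gives C3-C8 at 1.53 Å and C4-N2 at 1.77 Å and C3-C4 at 1.80 Å at the transition state. To read these lengths as degrees of bonding a convention is needed: bond orders are Wiberg bond orders in the IAO basis and charges are IAO charges, at B3LYP-D3(BJ)/def2-SVP on the data set's geometries. By that count the calculation finds C4-N2 with a bond order of 0.50 at the transition state and C3-C4 with a bond order of 0.55. The ring bond is described by C3-C8 with a bond order of 0.77, and beside it stands N2-C8 with a bond order of 1.39. On how far each has come: C3-C8 has made 19% of its change in bond order, C4-N2 has made 53% of its change in bond order, and C3-C4 has made 58% of its change in bond order. Set against the ring bond, at the transition state, C3-C8 is less advanced than C4-N2, and at the transition state, C3-C4 is further along than C3-C8. The ring bond is thus less stretched than the forecaster expected. Over the set, the three forming and breaking bonds have made 44% of their change in bond order on average at the transition state. The charges that go with this are 0.09 e on C3 and 0.26 e on C4.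

The energies need their convention too: what follows is electronic energy at B3LYP-D3/TZVP in the gas phase wherever nothing else is named, with each barrier counted from the reactant as the data set optimised it on its own. The energies are the RGD1 data set's own, at B3LYP-D3/TZVP; the set assigned the saddle point to this reaction with a trained classifier and reports no path followed from it at a DFT level; bond orders and charges are ours, at B3LYP-D3(BJ)/def2-SVP on the data set's geometries. The data set lists this step in the opposite direction: the side told here as the reactant is the one that it lists as the product, and the barrier told here is counted from the data set's own energies of the saddle point and of that side. For the height of the saddle point the calculation gives a barrier in electronic energy at B3LYP-D3/TZVP in the gas phase (above the reactant as the data set optimised it on its own) that comes to 62.5 kcal/mol. Between the two sides it gives a reaction energy in electronic energy at B3LYP-D3/TZVP in the gas phase (between the molecules of the two sides, each as the data set optimised it on its own) that comes to -28.7 kcal/mol. The way back has a reverse barrier of 91.2 kcal/mol in electronic energy at B3LYP-D3/TZVP in the gas phase (above the product as the data set optimised it on its own).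

The verdicts can now be taken item by item. On the barrier: the blind forecast of 33.0 kcal/mol for the barrier in electronic energy at B3LYP-D3/TZVP in the gas phase (above the reactant as the data set optimised it on its own) came out 29.5 kcal/mol too low. On the breaking bond to nitrogen: the blind forecast of 1.75 Å for C4-N2 at the transition state came out 0.02 Å too short, which counts as a hit. On the new carbon-carbon bond: the forecast of 2.05 Å for C3-C4 came out 0.25 Å too long. On the position of the saddle point: the blind forecast that the transition state would be central holds: the saddle point is central.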